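`Cc1ccc(OC[C@@H](O)CN2CCCCC2)c([C:5](C)=[O:6])c1.[RuH:4]<-1<-2<-3<-4<-5<-6(<-[c]7([cH]5[cH]1[c]2([cH]4[cH]73)C)C(C)C)[N](CC[NH2:1]6)S(C)(=O)=O>>Cc1ccc(OC[C@@H](O)CN2CCCCC2)c([C@H:5](C)[OH:6])c1.[Ru:4]<-1<-2<-3<-4<-56(<-[cH]7[c]5([cH]1[cH]4[c]3(C(C)C)[cH]72)C)[NH:1]CC[N]6S(=O)(=O)C`

Start at the piperidine ring. Its nitrogen carries a carbon chain with a hydroxyl group on the middle atom, and the chain ends in an ether oxygen on a benzene ring. That ring bears a methyl group and, beside the ether, an acetyl group, whose carbonyl is C5 and O6. Across from this carbonyl lies the partner, where H4 sits on Ru4 and H1 sits on N1, itself bonded to Ru4. An ethane bridge leads from N1 to a second nitrogen on the metal, and that nitrogen holds a sulfonyl group with a methyl on its sulfur. The step is the reduction of a carbonyl group by a ruthenium hydride and the amine bound beside it. Arrows in the drawing mark atoms through which ligands lend electrons to the metal, and arrows from neighbouring carbons stand together for one side-on hold. Both geometries and energies are those of OrbMol v2, a neural network potential. The ligands of Ru4 at the start include cymene and a mesylated ethylenediamine. In the drawing C5-H4 and O6-H1 form while Ru4-H4 and N1-H1 break. In the end drawing, C5 is a new stereocentre bearing methyl, the former H4, O6 and the benzene ring.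

The drawing leaves several matters open. Which group on the carbonyl turns to the metal's ring ligand? Do the partners stay together as a pair? Do both hydrogens travel in step, and does anything stop along the way?

The aromatic ring on C5 faces the ring ligand of Ru4, and the opposite arrangement was not computed. At the start and at the end the two molecules lie together as one complex. No bond lengths are given for the start and the end, as too few were checked. At this saddle point the hydride has already moved over and the proton is the atom on the move. Take the bonds being made first: C5-H4 is 1.22 Å at the top of the barrier, and O6-H1 is 1.41 Å at the top of the barrier. Then come the bonds being given up: at the top of the barrier Ru4-H4 reads 2.04 Å, and N1-H1 is 1.14 Å at the top of the barrier. The carbonyl and the metal amine bond read as follows: at the top of the barrier O6-C5 stands at 1.33 Å, and Ru4-N1 stands at 2.09 Å at the top of the barrier. Two angles describe the paths of the hydrogens: at the top of the barrier the angle Ru4-H4-C5 comes to 135°, and the angle N1-H1-O6 measures 161° at the top of the barrier. The path runs through to the alcohol, and it is less sure that no ion pair, with the hydride alone moved, lies on the way behind a saddle point of its own.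

OrbMol v2 was built to copy ωB97M-V with def2-TZVPD. Zero-point energy is missing from the electronic energies, and a hydrogen moves in this step. The measure is gas-phase electronic energy, from the first minimum; each electronic energy carries a correction from a small network trained on related steps at ωB97M-V/def2-TZVPD. The step carries a 19.1 kcal/mol barrier and 12.6 kcal/mol for the reverse step. Just one starting conformer and arrangement of the partners was followed. The step ends 6.5 kcal/mol above its start. The earlier and later steps of the cycle were left out.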